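Student: How close can a forecast made from the structures alone come to the calculated transition state of this step?

Tutor: Start with what the forecaster had in front of it: the structures and the bonds that change, and none of the calculation's numbers. The step as drawn runs `CO[Si](OC)(OC)[C@:6]12[C@@H](C#N)C[C@H:5]([N:9]=[N:3]1)[N:2]=[N:1]2>>CO[Si](OC)(OC)[C:6]1=[N:3][N:9]=[CH:5]C[C@@H]1C#N.[N:2]#[N:1]`. As drawn, from left to right, this step is a retro-Diels-Alder loss of dinitrogen from the bridged adduct of an azine and an alkene or allene.

Read the left side slowly. C6 carries the trimethoxysilyl group and is bonded to N1 and N3. The neighbouring ring carbon carries the cyano group. C5 carries a hydrogen and a methylene neighbour, and it is bonded to N2 and N9. Two nitrogen-nitrogen double bonds therefore bridge C5 and C6, one through N1 and N2, the other through N3 and N9. On the way to the right side, C6-N1 breaks and N2-C5 breaks, and the pair N1 and N2 leaves as dinitrogen. C6-N3 rises to a double bond, C5-N9 rises to a double bond, and N9-N3 drops to a single bond. The ring left behind in the product has six members.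

From this drawing the forecaster began to reason. The forecaster reasoned that the new nitrogen triple bond would supply a very large driving force. It concluded that the transition state would be early, with the two breaking bonds stretched only modestly. The forecaster thought that a real barrier would remain, because both carbon-nitrogen sigma bonds would have to weaken at once. The forecaster argued that the silicon group on C6 would help that carbon tolerate partial bond breaking. It expected C6-N1 to stretch further than N2-C5, and it expected N2-C5 to lag. The forecaster ended with one figure for the barrier and one length for each breaking bond.

Now we turn to the calculation, one question at a time. What does the path look like? The path runs in one stage, and its saddle point has a single imaginary frequency of 521i cm-1.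

How high is the climb? What follows is electronic energy at ωB97M-V/def2-TZVP on geometries from B3LYP-D3(BJ)/def2-SVP in the gas phase, with each barrier counted from the reactant at its lowest located minimum, wherever nothing else is named. Between the two ends of the step stands a reaction energy that comes to -39.1 kcal/mol between the separate, relaxed molecules of the two sides, in electronic energy at ωB97M-V/def2-TZVP//B3LYP-D3(BJ)/def2-SVP in the gas phase. For the way over the saddle point, the calculation gives an 11.4 kcal/mol barrier above the reactant at its lowest located minimum, in electronic energy at ωB97M-V/def2-TZVP//B3LYP-D3(BJ)/def2-SVP in the gas phase. The blind forecast of 17.0 kcal/mol for the barrier in electronic energy above the reactant at its lowest located minimum at ωB97M-V/def2-TZVP//B3LYP-D3(BJ)/def2-SVP in the gas phase was 5.6 kcal/mol too high.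

How long are the breaking bonds at the saddle point? Take the bond at the silyl-bearing carbon. The optimised structures have a C6-N1 distance of 1.49 Å at the reactant end of the path and a C6-N1 distance of 1.84 Å at the transition state. The forecast of 2.10 Å for C6-N1 was 0.26 Å too long.

The other breaking bond sits at the carbon that carries the hydrogen. Here the computed geometries hold an N2-C5 distance of 1.48 Å at the reactant end of the path and an N2-C5 distance of 1.76 Å at the transition state. The forecast of 1.95 Å for N2-C5 was 0.19 Å too long.

That leaves the question of how far the whole rearrangement has come at the saddle point. By bond order is meant the Wiberg bond order in the IAO basis, by charge the IAO charge, at B3LYP-D3(BJ)/def2-SVP. The two breaking bonds stand at a bond order of 0.56 for C6-N1 at the transition state and a bond order of 0.61 for N2-C5. In the ring, the links that end up double carry a bond order of 1.27 for C6-N3 and a bond order of 1.25 for C5-N9. The two nitrogen-nitrogen links have a bond order of 1.55 for N9-N3 and a bond order of 2.33 for N1-N2. Measured as progress, C6-N1 has covered 43% of the way to its product bond order, and N2-C5 has covered 37% of the way to its product bond order. On average the two breaking bonds stand at 40% of their change in bond order. The motion across the saddle point is shared out too: C6-N1 makes up 49% of the stretching of the two breaking bonds in the imaginary mode, and N2-C5 makes up 51% of the stretching of the two breaking bonds in the imaginary mode. The blind forecast that the transition state would be early does not hold: the saddle point is central.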